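`CCOC(=O)[C@H:3]1[CH:9]=[N:6][CH2:8]1>>CCOC(=O)/[CH:3]=[CH:9]\[N:6]=[CH2:8]`

`C1CC1[C@H:3]1[CH:9]=[N:6][CH2:8]1>>C1CC1/[CH:3]=[CH:9]\[N:6]=[CH2:8]`

Read from left to right, both reactions drawn here are of one class: each is a four-electron ring opening of a 1-azetine.

The ring and its bond changes are common to the ethoxycarbonyl member and the cyclopropyl member. Each reactant is a four-membered ring of three carbons and one nitrogen, with one carbon-nitrogen double bond in the ring. Its atoms run C3, C9, N6, C8 and back to C3, and the double bond is C9-N6. C3-C8 breaks, and the ring opens there. C3-C9 rises to a double bond, N6-C8 rises to a double bond, and C9-N6 drops to a single bond. The one group that is changed stands directly on C3, an end of the breaking bond: an ethoxycarbonyl group, joined through its carbonyl carbon, in the ethoxycarbonyl member, and a cyclopropyl group, joined through a ring carbon, in the cyclopropyl member. Each product is an open chain in which the double bonds C3-C9 and N6-C8 flank the single bond C9-N6, with a methylene end at C8 and the group on C3 drawn cis to N6.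

The kind of energy and the level stay the same throughout: electronic energy, at B3LYP-D3(BJ)/def2-SVP; either member's barrier starts from the reactant at its lowest located minimum; both media use one set of geometries, optimised in the gas phase; at 1.0 kcal/mol or less a gap counts as too close to call.

For the ethoxycarbonyl member the barrier in the gas phase is 31.6 kcal/mol, for the cyclopropyl member it is 37.1 kcal/mol; between the two lies a gap of 5.5 kcal/mol, the ethoxycarbonyl member being the lower.

In a conductor-like polarizable continuum model of acetonitrile the barrier is 31.1 kcal/mol for the ethoxycarbonyl member and 37.6 kcal/mol for the cyclopropyl member: the two lie 6.5 kcal/mol apart, and the ethoxycarbonyl member has the lower barrier.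

Between the gas phase and the conductor-like model of acetonitrile the two barriers move by -0.5 kcal/mol (the ethoxycarbonyl member) and +0.5 kcal/mol (the cyclopropyl member); with its sign, as the cyclopropyl member's barrier less the ethoxycarbonyl member's, the gap reads +5.5 kcal/mol and then +6.5 kcal/mol: a move of 1.0 kcal/mol.

Taking the counted pairs of the class together, 399 pairs of 336 reactions, a single barrier moves by a median of 0.4 kcal/mol, the gap of a pair by a median of 0.4 kcal/mol, signs left aside; eight of ten gaps stay within 0.9 kcal/mol; counted over the 266 pairs whose gap is called in the gas phase: the same order in the conductor-like model of acetonitrile in 248, the other order in none, too close to call in 18; this pair is among those counted.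

Should a further pair of this class come up, carry the gap over from the gas phase to the conductor-like model of acetonitrile unchanged and allow 0.9 kcal/mol, which covers eight cases of ten; a barrier by itself moves by 0.4 kcal/mol in the median, no further than a gap (0.4 kcal/mol); how true the continuum model is lies outside these numbers.

The gap of this pair moves by 1.0 kcal/mol, which lies beyond the 0.9 kcal/mol that covers eight cases of ten; the order of the two holds, with the ethoxycarbonyl member the lower in the gas phase as in the conductor-like model of acetonitrile.

How often such an estimate holds was counted on some computed cases of the class; for further cases it may hold less often.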